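`C1C[N+:4]([O-:1])=[CH:5]C1.[CH2:3]=[O:7]`

Structures before anything else. The left partner is a five-membered ring of N4, C5 and three methylene carbons, with no substituents on those three. N4 and C5 are joined by a double bond, N4 carries the formal plus charge, and O1 sits on N4 as the only group on the ring, with the formal minus charge. C5 has one hydrogen, and its other neighbour is a ring methylene; N4 also has a ring methylene as its other neighbour. So the chain O1, N4, C5 has an oxygen at one end and a carbon with a hydrogen at the other. The right partner is a bare carbonyl: C3 carries two hydrogens and a double bond to O7, with no other group on either atom.

Written out, the reaction is `C1C[N+:4]([O-:1])=[CH:5]C1.[CH2:3]=[O:7]>>C1C[N:4]2[O:1][CH2:3][O:7][C@H:5]2C1`. As drawn, from left to right, this step is a 1,3-dipolar cycloaddition of a nitrone to a carbonyl group.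

Reading the two sides against each other: C5-O7 forms and O1-C3 forms, so two bonds form, and the drawing pairs C5 with O7 and O1 with C3. C5-N4 drops to a single bond, and O7-C3 drops to a single bond. O1-N4 is drawn single on both sides. The formal charges are gone in the product. The new ring runs through N4, O1, C3, O7 and C5 and shares C5-N4 with the old one. C5 now bears four different groups: its hydrogen, O7, N4 and the ring methylene.

Conventions for everything below: barriers are counted from the complex of the two partners; unless something else is named they are given in electronic energy, in the gas phase, at B3LYP-D3(BJ)/def2-SVP. The bond orders are of Wiberg's kind, in the IAO basis and the charges are IAO charges.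

The atoms to watch are C5 and O7 on one side, O1 and C3 on the other. How far have those pairs come near the middle of the stretch? At 50% of the stretch of the path in which the bonds change the electronic energy at B3LYP-D3(BJ)/def2-SVP in the gas phase is 9.3 kcal/mol above the complex of the two partners, with C5-O7 at 2.04 Å (bond order 0.30), O1-C3 at 1.83 Å (0.50).

Where does the transition state lie? The transition state comes at 54% of the stretch of the path in which the bonds change. Judged by how far the bond changes have come at the transition state, 44% on average (under 40% early, over 60% late), the transition state is central; the per cent of the stretch says where it lies on the way, which is another measure. The path runs in one stage.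

How high is it? The calculation gives a 9.5 kcal/mol barrier in electronic energy above the complex of the two partners at B3LYP-D3(BJ)/def2-SVP in the gas phase. Beside it stands an 8.1 kcal/mol barrier in electronic energy above the complex of the two partners at ωB97M-V/def2-TZVP//B3LYP-D3(BJ)/def2-SVP in the gas phase.

Then back to C5-O7 and O1-C3, on the product side of the top. At 75% of the stretch of the path in which the bonds change the electronic energy at B3LYP-D3(BJ)/def2-SVP in the gas phase is 4.6 kcal/mol above the complex of the two partners, with C5-O7 at 1.79 Å (bond order 0.60), O1-C3 at 1.60 Å (0.77). The point at 75% of that stretch is not the path's end: its energy stands 15.1 kcal/mol above the minimum at the product end of the path. Overall the step comes with a -10.5 kcal/mol reaction energy in electronic energy between the minima at the two ends of the path at B3LYP-D3(BJ)/def2-SVP in the gas phase.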